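Two small neutral molecules meet here: `C[CH:3]=[O:2]` and `N[O:8][CH:6]=O`. In the aldehyde, C3 carries a methyl group and a hydrogen and is doubly bonded to O2. In the other partner, O8 sits between an amino nitrogen and the formyl carbon C6, which has its own carbonyl oxygen and a hydrogen.

Which bonds must change to reach `C[C@H:3]([O:8]N)[O:2][CH:6]=O`? C3-O8 forms. O2-C6 forms as well. C6-O8 breaks, and C3-O2 drops to a single bond. The formyl group thus moves from O8 to O2, while O8, still bearing its amino group, ends up on C3. The reacting atoms C3, O2, C6 and O8 form a ring of four atoms at the transition state.

What would one expect from the structures alone? The forecaster reasoned that the amino group makes O8 a fair nucleophile toward C3 but a poor anion to leave from C6. It therefore expected O8 to close on C3 at the start, with O2 then swinging onto C6. The cutting of C6-O8 was expected to come only once C6 had become tetrahedral in character. The forecaster pictured a single saddle point whose descent would pass through a distinct second phase, so that the path would run in two stages. The saddle point should, it thought, sit about midway between the two ends. Because nothing is charged and no catalyst helps, the forecaster expected the four-centre arrangement to carry a penalty, and it guessed a value for the barrier.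

Before following the path, two conventions are needed. On energies, what follows is electronic energy at B3LYP-D3(BJ)/def2-SVP in the gas phase wherever nothing else is named, with each barrier counted from the complex of the two partners. On bonding, the bond orders are of Wiberg's kind, in the IAO basis.

Where do the four atoms stand on the way up to the saddle point? The two new contacts and the old bond can be looked at side by side: 25% into the stretch of the path in which the bonds change, the electronic energy at B3LYP-D3(BJ)/def2-SVP in the gas phase stands at 32.6 kcal/mol above the complex of the two partners; C3-O8 is 2.01 Å long (bond order 0.19), O2-C6 is 1.99 Å long (0.19), C6-O8 is 1.51 Å long (0.81).

How high is the top? The calculation finds a barrier of 40.9 kcal/mol in electronic energy above the complex of the two partners at B3LYP-D3(BJ)/def2-SVP in the gas phase. On the same geometry, the second method yields a barrier of 41.4 kcal/mol in electronic energy above the complex of the two partners at ωB97M-V/def2-TZVP//B3LYP-D3(BJ)/def2-SVP in the gas phase. As to the height, the blind forecast of 36.0 kcal/mol for the barrier in electronic energy above the complex of the two partners at B3LYP-D3(BJ)/def2-SVP in the gas phase lies 4.9 kcal/mol under the calculated value.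

Where on the path does that top lie? The transition state lies at 42% of the stretch of the path in which the bonds change. The blind forecast that the transition state would be central holds: judged by how far the bond changes have come, the transition state is central.

What is there to see beyond the saddle point, on the product side? The same three bonds are the ones to watch: 73% into the stretch of the path in which the bonds change, the electronic energy at B3LYP-D3(BJ)/def2-SVP in the gas phase stands at 19.4 kcal/mol above the complex of the two partners; C3-O8 is 1.50 Å long (bond order 0.86), O2-C6 is 1.47 Å long (0.84), C6-O8 is 1.95 Å long (0.22).

How do the two forming bonds relate to each other? By the computed bond orders, along the path C3-O8 and O2-C6 change together.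

And the breaking bond against the bond at C3? Concerning that sequence, the blind forecast that C3-O8 would change before C6-O8 along the path stays open: the calculation does not settle it.

One question remains, that of the overall shape of the path: the forecast that the path would run in two stages does not hold: the path runs in one stage.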